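A: The forecaster saw the drawn structures, the list of bonds that change, and the method that was to be used. It saw no energy, no length and no bond order from the calculation.
B: Then let us read the same drawing. What is the reactant?
A: It is `[H]/N=[C:6](C)/[CH:9]=[CH:7]\[O:2]O`. C6 is the imine carbon and carries a methyl group. C6 is bonded to C9, C9 is drawn with a double bond to C7, and C7 carries O2 of the hydroperoxy group.
B: And the product side?
A: Two molecules, `[H]/N=[C:6](\C)[O:2]O` and `[CH:7]#[CH:9]`. In the one, O2 sits on C6. The other is acetylene, made of C7 and C9, drawn with a triple bond.
B: That gives three bonds to name: C6-O2 forms, C6-C9 breaks, C7-O2 breaks.
A: Yes, and the reacting atoms O2, C7, C9 and C6 form a ring of four atoms at the transition state.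
B: How did the forecaster reason toward the barrier?
A: The forecaster reasoned that two strong bonds to unsaturated carbon would have to stretch. It reasoned that only one new sigma bond and one new pi bond would pay for them. The forecaster thought a four-centre arrangement electronically unfavourable. It expected the barrier to carry that cost.
B: Did it see anything that would help?
A: The forecaster judged that the cis double bond would bring O2 within reach of C6. It thought the imine carbon could accept an oxygen lone pair, and it thought this help would be slight.
B: And the look of the saddle point?
A: The forecaster pictured the acetylene unit as largely formed there. It expected the transition state to be late. It expected C7-O2 to be strongly stretched, since it thought the oxygen would leave C7 as it attached to C6. It guessed one and the same length for C6-C9.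
B: Then set the calculated saddle point beside the drawing. The energies are electronic energies at B3LYP-D3/TZVP in the gas phase, each side as the set optimised it, each molecule on its own: the energies and the saddle point come from the RGD1 data set, which assigned the saddle point to this reaction with a trained classifier and reports no path followed from it at a DFT level. Ours are the bond orders (Wiberg, IAO basis) and the IAO charges, at B3LYP-D3(BJ)/def2-SVP on the set's geometries. What does the ring of four look like, beginning with the carbon-carbon bond that breaks?
A: The optimised structure has C6-C9 at 2.21 Å at the transition state. About this carbon-carbon distance, the forecast of 2.00 Å for C6-C9 was 0.21 Å too short.
B: And the carbon-oxygen bond that breaks?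
A: The same structure shows C7-O2 at 1.68 Å. The forecast of 2.00 Å for C7-O2 was 0.32 Å too long.
B: What of the bond that forms?
A: The calculation finds C6-O2 at 1.57 Å, with a bond order of 0.71 for C6-O2.
B: How do the bond orders of the two breaking bonds compare?
A: The bond order of C6-C9 at the transition state, 0.28, is smaller than that of C7-O2, 0.55. Between the two acetylene carbons the analysis yields a bond order of 2.22 for C7-C9 at the transition state. By that measure, the acetylene unit is less fully formed than the forecaster pictured.
B: How far has each of the three bonds come?
A: In shares of the change: C6-O2 has made 65% of its change in bond order, C6-C9 has made 74% of its change in bond order, and C7-O2 has made 47% of its change in bond order. The three forming and breaking bonds have made 62% of their change in bond order on average. As to the position of the transition state, the blind forecast that the transition state would be late holds: the transition state is late.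
B: Now the energies. What separates the two sides?
A: The two sides differ by a 28.5 kcal/mol reaction energy. The way back has a 58.1 kcal/mol reverse barrier above the separate products.
B: And the forward direction?
A: The forward climb comes out as a barrier of 86.7 kcal/mol above the reactant. For that energy: the blind forecast of 92.0 kcal/mol for the barrier was 5.3 kcal/mol too high.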